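On seeing `C/[N:6]=[N+:1](\C)[N-:5]C(=O)C(F)F.CS[C:2]#[CH:7]>>CS[C:2]1=[CH:7][N:5](C(=O)C(F)F)[N:1](C)[N:6]1C`, the forecaster thought of the positively charged central nitrogen N1, flanked by the methylated N6 and the acylated, negatively charged N5.

As drawn, from left to right, this step is a 1,3-dipolar cycloaddition of an azimine to an alkyne.

Partner A is `C/[N:6]=[N+:1](\C)[N-:5]C(=O)C(F)F`, which bears N1, N5 and N6, and partner B is `[CH:7]#[C:2]SC`, which bears C2 and C7. The sulfur with its methyl group stands on C2, and C7 carries a bare hydrogen. Two bonds form, N6-C2 and N5-C7, and a ring of five atoms closes. In the drawn product N6-N1 drops to a single bond and the triple bond C2-C7 drops to a double bond.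

The forecaster reasoned that N5 would remain the nucleophilic terminus in spite of its difluoroacetyl group. It reasoned that the sulfur lone pair would push electron density toward C7, but it mistook C7 for the electrophilic end, when that donation makes C7 the nucleophilic end. The forecaster concluded that N5-C7 would be the shorter forming bond at the transition state and that N6-C2 would be the longer one.

On the barrier, the forecaster reasoned that the acyl group would lower the highest occupied orbital of partner A and that the thio substituent would raise that of partner B. It reasoned that the orbital gap would be reasonable but not small. An alkyne should also pay a penalty in distortion and entropy. The loss of translational and rotational freedom should add to the electronic barrier on the way to a free energy. The forecaster judged that the transition state would be early because the ring closure should be exergonic and the forming bonds should be long relative to those of the product.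

The calculation locates a saddle point with a single imaginary frequency of 388i cm-1, and the path runs in one stage. The optimised structure has N6-C2 at 2.18 Å at the transition state, and the forecast of 2.45 Å for N6-C2 was 0.27 Å too long. On the side of the acylated nitrogen, the saddle point has N5-C7 at 2.10 Å, and the forecast of 2.15 Å for N5-C7 was 0.05 Å too long, which counts as a hit. N6-C2 at the transition state, 2.18 Å, is longer than N5-C7, 2.10 Å. In the finished ring the calculation has N6-C2 at 1.41 Å at the product end of the path and N5-C7 at 1.42 Å. The motion across the saddle point is shared: N6-C2 makes up 52% of the stretching of the two forming bonds in the imaginary mode, and N5-C7 makes up 48% of the stretching of the two forming bonds in the imaginary mode.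

How far have the bonds come at the saddle point? Charges are IAO charges and bond orders are Wiberg bond orders in the IAO basis, at B3LYP-D3(BJ)/def2-SVP. The bond order of N6-C2 at the transition state, 0.33, and that of N5-C7, 0.34, are about the same. N6-C2 has covered 30% of the way to its product bond order at the transition state, and N5-C7 has covered 33% of the way to its product bond order. N5-C7 and N6-C2 are about equally far along at the transition state. Elsewhere in the ring the saddle point has a bond order of 1.33 for N6-N1 at the transition state, a bond order of 2.41 for C2-C7 and a bond order of 1.22 for N1-N5. On average the two forming bonds stand at 32% of their change in bond order, with a synchronicity of 0.96 at the transition state. The blind forecast that the transition state would be early holds: the saddle point is early.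

Now the energies. Unless something else is named, an energy here is a free energy (harmonic, 1 M) at ωB97M-V/def2-TZVP on geometries from B3LYP-D3(BJ)/def2-SVP in the gas phase, and a barrier is counted from the separated molecules. Between the frontier orbitals, the gap from the HOMO of partner A to the LUMO of partner B at B3LYP-D3(BJ)/def2-SVP, 6.6 eV, is larger than the gap from the HOMO of partner B to the LUMO of partner A at B3LYP-D3(BJ)/def2-SVP, 4.0 eV. Partner B has given up 0.03 e of charge at the transition state, and partner A has taken up 0.03 e of charge at the transition state. The electronic distortion energy of partner A at B3LYP-D3(BJ)/def2-SVP in the gas phase, 11.9 kcal/mol, and that of partner B, 12.5 kcal/mol, are about the same. The 11.9 kcal/mol of electronic energy to distort partner A, the 12.5 kcal/mol of electronic energy to distort partner B and the electronic interaction energy of -19.0 kcal/mol between them add up to the barrier of 5.4 kcal/mol in electronic energy above the separated molecules at B3LYP-D3(BJ)/def2-SVP in the gas phase. Across the whole step the calculation has a -48.0 kcal/mol reaction energy in free energy (harmonic, 1 M) between the separate, relaxed molecules of the two sides at ωB97M-V/def2-TZVP//B3LYP-D3(BJ)/def2-SVP in the gas phase. For the activation itself, the calculation arrives at a barrier of 25.4 kcal/mol in free energy (harmonic, 1 M) above the separated molecules at ωB97M-V/def2-TZVP//B3LYP-D3(BJ)/def2-SVP in the gas phase, and the blind forecast of 25.0 kcal/mol for the barrier in free energy (harmonic, 1 M) above the separated molecules at ωB97M-V/def2-TZVP//B3LYP-D3(BJ)/def2-SVP in the gas phase was 0.4 kcal/mol too low, which counts as a hit.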